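The ring of atoms in which the bonds change has six members at the saddle point, and the reaction as drawn is `C[C:4](C)=[NH:9].C=C[CH:7]([CH:1]=O)[NH2:2]>>[H]/[N:2]=[CH:7]/C=C.C[C:4](C)([NH2:9])[CH:1]=O`. The steps of one class all share one pattern of changing bonds between the same elements; in this step a carbon-carbon bond forms, a hydrogen-nitrogen bond forms, a carbon-carbon bond breaks, a hydrogen-nitrogen bond breaks, a carbon-nitrogen single bond becomes a double bond and a carbon-nitrogen double bond becomes a single bond; the members are steps that start from two molecules, taken from a public data set and computed anew. For the class it counts which bonds change and which of them share an atom, nothing else in the molecules; no member has more than 10 non-hydrogen atoms.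

One molecule, `C[C:4](C)=[NH:9]`, is the imine of acetone: C4 is double-bonded to N9 and carries two methyl groups, and N9 carries one hydrogen. The other, `C=C[CH:7]([NH2:2])[CH:1]=O`, is an amino aldehyde: C7 holds the aldehyde carbon C1, the nitrogen N2 of a primary amino group, a vinyl group and one hydrogen. C1 bears its oxygen and its own hydrogen, and N2 bears two hydrogens, of which H2 is the reacting one. At the saddle point the ring runs from C4 through C1, C7, N2 and H2 to N9 and closes on C4. C4-C1 forms and C1-C7 breaks, which passes the aldehyde carbon from C7 to C4. N9-H2 forms and H2-N2 breaks, which passes H2 from N2 to N9. C7-N2 rises to a double bond, and C4-N9 drops to a single bond. The products are `[H]/[N:2]=[CH:7]/C=C`, in which C7 now bears the vinyl group, one hydrogen and a double bond to N2, with one hydrogen left on N2, and `C[C:4](C)([NH2:9])[CH:1]=O`, a new amino aldehyde in which C4 bears two methyl groups, C1 and an amino group whose nitrogen N9 has two hydrogens.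

One level throughout, B3LYP-D3(BJ)/def2-SVP, gas phase, geometries and harmonic frequencies included; in this class two molecules meet at the saddle point; each barrier is taken from the separated molecules. The energy that vibrations keep at absolute zero, the zero-point energy, differs between starting point and saddle point: that difference is added to the electronic barrier. For this step the calculation gives 45.9 kcal/mol in electronic energy and 44.4 kcal/mol with zero-point energy: its correction is -1.5 kcal/mol. Four in five of 91 counted steps of the class show a correction from -3.0 kcal/mol to -0.1 kcal/mol, median -1.6 kcal/mol; this step's correction lies inside that range. For a further step of the class: its electronic barrier less 1.6 kcal/mol, margin 1.5 kcal/mol: enough in at least four of five counted steps. 45.9 kcal/mol less 1.6 kcal/mol leaves 44.3 kcal/mol; computed: 44.4 kcal/mol; the gap, 0.1 kcal/mol, lies inside the margin. B3LYP-D3(BJ)/def2-SVP puts this step's electronic barrier too low: on the same geometries ωB97M-V/def2-TZVP gives 60.4 kcal/mol.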